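Let us write the step on the board and look at what sits around the reacting atoms in `C[C@]1([OH:8])C[C@@H](NC(=O)c2cnc3nc(C4CC4)ccc3c2)C1.Cn1cc[n+:6]([C:3](C)=O)c1.CC(C)[C:1](=O)[O-:7]>>C[C:3](=O)[O:8][C@]1(C)C[C@H](NC(=O)c2cnc3nc(C4CC4)ccc3c2)C1.CC(C)[C:1](=O)[OH:7].Cn1cc[n:6]c1`. The substrate has a carbon ring of four members. O8 carries H8 and stands on a ring carbon that also bears a methyl group. C3 carries a methyl group and a carbonyl oxygen, and it is bonded to N6 of the methylimidazolium ring, where we draw the formal positive charge. C1 of the isobutyrate carries an isopropyl group and two oxygens, and O7 is the oxygen with the formal negative charge. In the products O8 bears the acetyl group, O7 bears the former H8, and the methylimidazole is neutral. So O8-C3 and H8-O7 form, while C3-N6 and O8-H8 break.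

The drawing shows an acyl transfer from an acyl imidazolium ion to an alcohol, with a carboxylate taking the proton.

The forecaster saw the structures, the bonds that change, the method and what was asked, but no number. The forecaster expected a tightly bound ion pair in the gas phase. It reasoned that such a pair should cost barrier height because the charges must begin to reorganise. The forecaster judged the acyl imidazolium a very strong electrophile with an excellent neutral leaving group, and it thought the cancelling of the charges should favour the step overall. The forecaster guessed a barrier height by weighing these points.

For the proton, the forecaster argued from basicity. It reasoned that a free alkoxide would be much more basic than a carboxylate, so that O8 could carry little negative charge unless it were bonding to C3. The proton should have moved past the midpoint toward O7 in the transition state, and it should remain shared while the oxygen-carbon bond forms. The forecaster guessed both proton distances on that reasoning.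

Now we draw the saddle point. The optimised structure shows O8-C3 at 1.91 Å and H8-O7 at 1.20 Å and C3-N6 at 1.51 Å and O8-H8 at 1.21 Å at the saddle. Set beside that, we have C3-N6 at 1.44 Å at the path's reactant end and O8-H8 at 0.99 Å at the reactant end. The other side of the board has an O8-C3 length of 1.35 Å at the path's product end and H8-O7 at 0.98 Å at the product end.

Take H8-O7: the blind forecast of 1.12 Å for H8-O7 in the transition structure turned out 0.08 Å too short. The guess of 1.30 Å for O8-H8 lay 0.09 Å too long.

We also want bond orders. GFN2-xTB gave the bond orders, of Wiberg's kind. Around C3 we read O8-C3 with a bond order of 0.36 in the transition state and C3-N6 with a bond order of 0.83. Around H8 we read H8-O7 with a bond order of 0.44 and O8-H8 with a bond order of 0.37. On the carboxylate we read C1-O7 with a bond order of 1.34.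

How high is the climb? Barriers are counted from the path's first minimum, in gas-phase electronic energy; in that minimum the molecules form a single complex. The origin of both energies and geometries is the neural network potential OrbMol v2. The potential stands in for ωB97M-V/def2-TZVPD. A small network taught on like steps at the potential's target DFT level corrected the electronic energies. The computation yields an 11.3 kcal/mol barrier. The blind forecast of 15.0 kcal/mol for the barrier came out 3.7 kcal/mol too high. The start is one located arrangement of the partners, in one conformer, which need not be the lowest.

Where does the step finish? We write down an energy change of -18.9 kcal/mol from start to end of the path, the products lying together as one complex. Zero-point energy is missing from the electronic energies, and a hydrogen moves in this step. A hydrogen bond that is not drawn joins a hydrogen on nitrogen that stays on its atom to a carbonyl oxygen (one bond from C3) at all three points. The path ends with the imidazole off the carbon, and a shallow adduct in between cannot be ruled out at the reference level.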